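`C[CH:5]([C:3](=O)O)[CH2:9][OH:4]`

You have four bonds to keep in view, C3-O4, C5-C3, C9-O4 and C5-C9, and here they are in the reaction as drawn: `C[CH:5]([C:3](=O)O)[CH2:9][OH:4]>>C[CH:5]=[CH2:9].O=[C:3](O)[OH:4]`. A carbon-oxygen bond forms, a carbon-carbon bond breaks, a carbon-oxygen bond breaks and a carbon-carbon single bond becomes a double bond: this pattern the step shares with the other members of its class, steps that start from one molecule, all from two public data sets, all recomputed alike. In the steps of one class the same bonds change and the same ones share an atom; the members have at most 10 non-hydrogen atoms. What is the starting molecule? It is a carboxylic acid of four carbons with an alcohol group on its chain. What sits at the reacting atoms? C5 carries a methyl group, one hydrogen, the carboxyl carbon C3 and the methylene carbon C9. C3 bears a carbonyl oxygen and a hydroxyl oxygen beside its link to C5. C9 carries two hydrogens and O4, and O4 is the oxygen of the alcohol group, with its one hydrogen. Are C3 and O4 bonded in the reactant? They are joined only through C5 and C9. At the saddle point the reacting atoms C5, C3, O4 and C9 form a ring of four atoms. What happens to each bond? C3-O4 forms, C5-C3 breaks, C9-O4 breaks, and C5-C9 rises to a double bond. What do you get? You get two molecules: propene, with its new double bond between C5 and C9, and carbonic acid, in which C3 now bears three oxygens, O4 among them. On geometries from B3LYP-D3(BJ)/def2-SVP throughout: electronic energies in the gas phase, with barriers from the minimum at the reactant end of the path. At B3LYP-D3(BJ)/def2-SVP this step's barrier is 69.3 kcal/mol, at ωB97M-V/def2-TZVP 71.2 kcal/mol: a move by +1.9 kcal/mol. Among the 343 steps of its class computed alike the median move is +3.6 kcal/mol; between +0.9 kcal/mol and +6.6 kcal/mol lie eight of ten: this step lies inside that span. What carries over to a next step computed alike is the barrier at B3LYP-D3(BJ)/def2-SVP plus the class's median, with an allowance of 3.0 kcal/mol, as an estimate of the barrier at ωB97M-V/def2-TZVP: of the steps counted, eight of ten or more bear that out. Left as it stands, this step's 69.3 kcal/mol at B3LYP-D3(BJ)/def2-SVP lies 1.9 kcal/mol from its barrier at ωB97M-V/def2-TZVP; the sum with the median, 72.9 kcal/mol, is 1.7 kcal/mol off, within the allowance. This step belongs to the 343 steps counted.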